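The question is what barrier each of the two orientations in the addition of the azide `COC(=O)CN=[N+]=[N-]` to the enol ether `C=C(C)OC` has, and in what the two transition states differ.

In the labelled azide `COC(=O)C[N:3]=[N+:9]=[N-:5]`, N3 carries a methylene group, and that methylene group carries the ester group. N9 is the central nitrogen and bears the formal positive charge, while N5 is the terminal nitrogen, with the formal negative charge and no substituent. In the labelled enol ether `CO[C:2](C)=[CH2:1]`, C2 carries a methoxy group and a methyl group, and C1 is a bare methylene end. C2 is the substituted carbon, and N3 is the substituted nitrogen.

Two orientations are open. The substituted carbon at substituted nitrogen path is drawn `COC(=O)C[N:3]=[N+:9]=[N-:5].CO[C:2](C)=[CH2:1]>>COC(=O)C[N:3]1[N:9]=[N:5][CH2:1][C@@:2]1(C)OC`: N3-C2 forms and N5-C1 forms, giving `COC(=O)CN1N=NC[C@@]1(C)OC`. The substituted carbon at terminal nitrogen path is drawn `COC(=O)C[N:3]=[N+:9]=[N-:5].CO[C:2](C)=[CH2:1]>>COC(=O)C[N:3]1[N:9]=[N:5][C@@:2](C)(OC)[CH2:1]1`: N3-C1 forms and N5-C2 forms, giving `COC(=O)C[N:3]1[CH2:1][C@:2](C)(OC)[N:5]=[N:9]1`. On each path two bonds form, and the product holds a ring of five atoms: N3, N9, N5, C1 and C2. On each path the bond between C1 and C2 drops to a single bond, and N3-N9 drops to a single bond.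

The forecaster reasoned that the enol ether would be the electron-rich partner and the azide the electron-poor one. It reasoned that C1 would be the nucleophilic end and that C2 would stabilise positive charge through the methoxy oxygen. The forecaster expected that the empty orbital of the azide would have its largest lobe on N5. It thought that the contact between C1 and N5 should be the strongest. The forecaster argued that the other orientation would put the nucleophilic carbon on the nitrogen with the smaller lobe and would give C2 no stabilisation at the terminal nitrogen. The forecaster judged that the substituted carbon at substituted nitrogen path would have the lower barrier. It reasoned that the gap between the two barriers would be typical of regiochemical splits for polarized partners.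

Here the level is ωB97M-V/def2-TZVP//B3LYP-D3(BJ)/def2-SVP in the gas phase, energies are told in electronic energy and a barrier is measured from the separated molecules, save where something else is named. The blind forecast that the substituted carbon at substituted nitrogen path would have the lower barrier holds: the barrier in electronic energy above the separated molecules at ωB97M-V/def2-TZVP//B3LYP-D3(BJ)/def2-SVP in the gas phase on the substituted carbon at terminal nitrogen path, 25.0 kcal/mol, is higher than that on the substituted carbon at substituted nitrogen path, 19.4 kcal/mol. The blind forecast of 3.0 kcal/mol for the gap by which the substituted carbon at substituted nitrogen path would lie below the other, both barriers taken in electronic energy above the separated molecules at ωB97M-V/def2-TZVP//B3LYP-D3(BJ)/def2-SVP in the gas phase, came out 2.6 kcal/mol too small.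

As to the verdict, the substituted carbon at substituted nitrogen path is favoured over the substituted carbon at terminal nitrogen path, of the paths computed, and the barrier in electronic energy above the separated molecules at ωB97M-V/def2-TZVP//B3LYP-D3(BJ)/def2-SVP in the gas phase of the substituted carbon at terminal nitrogen path lies 5.6 kcal/mol above that of the substituted carbon at substituted nitrogen path.

Now to the transition states, where on each path the reacting atoms form a ring of five atoms. In what follows, by bond order is meant the Wiberg bond order in the IAO basis, at B3LYP-D3(BJ)/def2-SVP. Each forming bond can be followed on its own. N3-C2 stands at 24% of its change in bond order at the transition state of the substituted carbon at substituted nitrogen path, and N5-C1 stands at 43% of its change in bond order. At the transition state of the substituted carbon at substituted nitrogen path, N3-C2 is less advanced than N5-C1. The other orientation comes next. N3-C1 stands at 36% of its change in bond order at the transition state of the substituted carbon at terminal nitrogen path, and N5-C2 stands at 35% of its change in bond order.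

Taking each pair of forming bonds as a whole, the mean share of their change in bond order that the two forming bonds have made at the transition state of the substituted carbon at substituted nitrogen path, 33%, and that at the transition state of the substituted carbon at terminal nitrogen path, 35%, are about the same. The next question is the synchronicity of each saddle point. The synchronicity at the transition state of the substituted carbon at substituted nitrogen path, 0.71, is smaller than that at the transition state of the substituted carbon at terminal nitrogen path, 0.98. As for the position along the path, the transition state is early in both paths.

There remain the barriers at the level used for the geometries, and here the barrier in electronic energy above the separated molecules at B3LYP-D3(BJ)/def2-SVP in the gas phase on the substituted carbon at terminal nitrogen path, 17.4 kcal/mol, is higher than that on the substituted carbon at substituted nitrogen path, 11.9 kcal/mol. The product side closes the answer, and the reaction energy in electronic energy between the separate, relaxed molecules of the two sides at ωB97M-V/def2-TZVP//B3LYP-D3(BJ)/def2-SVP in the gas phase on the substituted carbon at substituted nitrogen path, -32.2 kcal/mol, is lower than that on the substituted carbon at terminal nitrogen path, -30.7 kcal/mol.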